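Let us start with what stands on the board. The reactant `C[C:7]1=[CH:4][C:6](=O)[CH:3](C)O1` is a ring of five atoms: the ring oxygen, C7, C4, C6 and C3. C7 carries a methyl group and is joined to the ring oxygen and, by a double bond, to C4. C6 is the carbonyl carbon. C3 is the saturated carbon, with its own methyl group, sitting between the ring oxygen and C6. In the product `C[C:7]1([CH:4]=[C:6]=O)O[CH:3]1C` we find a ring of three atoms made of C3, C7 and the oxygen, and on C7 hangs an arm of C4 and C6 that ends in a ketene.

What has to happen to the bonds? C3-C6 breaks and C3-C7 forms, so C3 moves from one neighbour of C4 to the other. C6-C4 rises to a double bond, and C7-C4 drops to a single bond. The four reacting carbons, C3, C6, C4 and C7, make up a ring of four atoms at the transition state.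

What would one say from the structures alone? The forecaster reasoned that the reactant gives up the conjugation of its oxygen lone pair through the double bond into the carbonyl, and that the product takes on a three-membered ring and a reactive ketene. It reasoned that the transition state should therefore look like the product. The forecaster pictured C3 letting go of C6 and only then sliding over to C7. The forecaster thought that a shift of this kind would still pass over a single saddle with one continuous descent. It weighed the lost conjugation against what the product takes on, and from that weighing it guessed its value for the barrier.

Now we walk the path. Two conventions before we set off: energies are given in electronic energy at B3LYP-D3(BJ)/def2-SVP in the gas phase, unless something else is named, and a barrier is counted from the minimum at the reactant end of the path; and the bond orders are of Wiberg's kind, in the IAO basis.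

We look at C3 and its two partners near the start of the stretch: at 4% of the stretch of the path in which the bonds change the electronic energy at B3LYP-D3(BJ)/def2-SVP in the gas phase is 39.9 kcal/mol above the minimum at the reactant end of the path, with C3-C7 at 2.15 Å (bond order 0.01), C3-C6 at 1.77 Å (0.82).

Where is the top? For this rearrangement the calculation gives an 85.4 kcal/mol barrier in electronic energy above the minimum at the reactant end of the path at B3LYP-D3(BJ)/def2-SVP in the gas phase. On the same geometries we get an 85.6 kcal/mol barrier in electronic energy above the minimum at the reactant end of the path at ωB97M-V/def2-TZVP//B3LYP-D3(BJ)/def2-SVP in the gas phase. As to the height, the blind forecast of 52.0 kcal/mol for the barrier in electronic energy above the minimum at the reactant end of the path at B3LYP-D3(BJ)/def2-SVP in the gas phase lies 33.4 kcal/mol under the calculated value.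

And how is that top placed among the bond changes? The transition state lies at 57% of the stretch of the path in which the bonds change. On this question of position, the blind forecast that the transition state would be late does not hold: judged by how far the bond changes have come, the transition state is central.

Beyond the saddle we look again at the same two distances around C3: at 75% of the stretch of the path in which the bonds change the electronic energy at B3LYP-D3(BJ)/def2-SVP in the gas phase is 79.1 kcal/mol above the minimum at the reactant end of the path, with C3-C7 at 1.73 Å (bond order 0.73), C3-C6 at 2.26 Å (0.13).

That leaves the course of the two bonds. C3-C6 reaches half of its change at 45% of the stretch of the path in which the bonds change, and C3-C7 reaches half of its change at 57% of that stretch. Concerning the sequence, the blind forecast that C3-C6 would change before C3-C7 along the path has the numbers leaning in its favour: they put C3-C6 ahead, though not by enough on every measure for a firm call. The forecast that the path would run in one stage holds: along the path the bonds change in one stage.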